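`COc1ccc([CH:8]=[N+:3]=[N-:4])cc1.FC(F)(F)[C:7]#[CH:1]`

The bonds to be made are C8-C1 and N4-C7, and the reaction that makes them is drawn as `COc1ccc([CH:8]=[N+:3]=[N-:4])cc1.FC(F)(F)[C:7]#[CH:1]>>COc1ccc([C@@H:8]2[N:3]=[N:4][C:7](C(F)(F)F)=[CH:1]2)cc1`. The step drawn here, read from left to right, is a 1,3-dipolar cycloaddition of a diazo compound to an alkyne. The diazo compound is a substituted diazomethane: C8 carries one hydrogen and a benzene ring, and a methoxy group stands on that ring para to C8. C8 is joined to N3 by a double bond, N3 is joined to the terminal atom N4 by a double bond, and the drawing puts a formal positive charge on N3 and a formal negative charge on N4. The alkyne is a three-carbon molecule with a triple bond between C1 and C7. C1 is the terminal carbon and carries one hydrogen, and C7 carries the trifluoromethyl group. Two bonds form and none breaks: C8 forms a new bond to C1, and N4 forms a new bond to C7. C8-N3 drops to a single bond. C1-C7 drops to a double bond. N3 and N4 are joined by a double bond in the drawing of the diazo compound and again in the drawing of the product. The product holds a new five-membered ring of C8, N3, N4, C7 and C1, and it carries no formal charges. In that ring the carbon bearing the methoxy-substituted benzene ring is bonded to the hydrogen-bearing alkyne carbon, and the carbon bearing the trifluoromethyl group is bonded to a nitrogen. C8 now has four single bonds, to hydrogen, to the benzene ring, to N3 and to C1, and it is drawn as a stereocentre. B3LYP-D3(BJ)/def2-SVP for energies, geometries and harmonic frequencies alike, ideal gases at 298.15 K and 1 atm each; in this class two molecules meet at the saddle point, and barriers count from the separated molecules. A Gibbs free energy of activation adds to the electronic barrier the changes in zero-point energy, thermal enthalpy and, times minus the temperature, entropy. 7.3 kcal/mol in electronic energy, 19.4 kcal/mol in free energy: a correction of +12.1 kcal/mol. The entropy term alone comes to +11.5 kcal/mol: at the saddle point two molecules move as one unit, and free motion has turned into vibration. In the 227 reactions counted for this class the median correction is +12.8 kcal/mol, four in five from +11.6 kcal/mol to +14.4 kcal/mol; here it lies inside that range. Among these reactions a correction of +12.8 kcal/mol brought the electronic barrier to the one in free energy, within a margin of 1.6 kcal/mol, in at least four cases in five. For this reaction the sum is 20.1 kcal/mol, the computed barrier 19.4 kcal/mol: a gap of 0.7 kcal/mol, inside the margin.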